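`c1coc([C:2]([CH:4]=[CH2:1])=[O:3])c1.C1C[CH:7]=[CH:6]1`

Let us begin at the whiteboard with the bonds. C1-C6 forms and O3-C7 forms; these are the two new bonds. Inside the enone, C1-C4 drops to a single bond, C2-O3 drops to a single bond, and C4-C2 rises to a double bond. In the alkene partner, C6-C7 drops to a single bond.

Now the molecules themselves. We have `c1coc([C:2]([CH:4]=[CH2:1])=[O:3])c1`, a vinyl ketone that carries a furyl group on the carbonyl carbon C2, and `C1C[CH:7]=[CH:6]1`, a ring of four carbons with one double bond. The chain C1, C4, C2, O3 of the ketone meets C6 and C7 of the alkene, and we draw `c1coc([C:2]2=[CH:4][CH2:1][C@H:6]3CC[C@H:7]3[O:3]2)c1`, where the four-membered carbocycle is fused to a new oxygen-containing ring. At the saddle point the reacting atoms form a ring of six atoms, and the approach is exo.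

All stationary points, the saddle point and the minima on both sides, are optimised at B3LYP-D3(BJ)/def2-SVP in the gas phase; any other level is a single point on those structures.

What do we want to know? How high is the barrier at the level that gave the structures? What do the other two levels make of the same structures? And how does the reaction energy look at each?

We need a convention before any energy goes on the board: unless something else is named, an energy here is an electronic energy at B3LYP-D3(BJ)/def2-SVP in the gas phase, and a barrier is counted from the separated molecules.

For the climb to the saddle point, the optimisation level yields a 14.2 kcal/mol barrier in electronic energy above the separated molecules at B3LYP-D3(BJ)/def2-SVP in the gas phase. Next we write a 21.2 kcal/mol barrier in electronic energy above the separated molecules at B3LYP/def2-SVP//B3LYP-D3(BJ)/def2-SVP in the gas phase. The third entry on the board is an 18.7 kcal/mol barrier in electronic energy above the separated molecules at M06-2X/6-311+G(d,p)//B3LYP-D3(BJ)/def2-SVP in the gas phase.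

We turn to the reaction energies, in the same order of levels. The product side comes with a -35.8 kcal/mol reaction energy in electronic energy between the separate, relaxed molecules of the two sides at B3LYP-D3(BJ)/def2-SVP in the gas phase. Beside it we put a -28.6 kcal/mol reaction energy in electronic energy between the separate, relaxed molecules of the two sides at B3LYP/def2-SVP//B3LYP-D3(BJ)/def2-SVP in the gas phase. Then comes a -35.6 kcal/mol reaction energy in electronic energy between the separate, relaxed molecules of the two sides at M06-2X/6-311+G(d,p)//B3LYP-D3(BJ)/def2-SVP in the gas phase.

Finally the shifts in the barrier. In electronic energy in the gas phase, the change from B3LYP-D3(BJ)/def2-SVP to B3LYP/def2-SVP//B3LYP-D3(BJ)/def2-SVP raises the barrier, counted from the separated molecules, by 7.0 kcal/mol. In electronic energy in the gas phase, the change from B3LYP-D3(BJ)/def2-SVP to M06-2X/6-311+G(d,p)//B3LYP-D3(BJ)/def2-SVP raises the barrier, counted from the separated molecules, by 4.5 kcal/mol.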